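I start with what is drawn. The reactant is `[H]/[N:2]=[c:5]1/[cH:9][c:4]1[NH2:3]`. It holds a ring of three carbons: C4, C5 and C9. C4 carries an amino group, N3. C5 carries an exocyclic imine nitrogen, N2, which bears one hydrogen. C9 carries one hydrogen and nothing else.

The product is `[NH:2]=[C:5]=[CH:9][C-:4]=[NH2+:3]`. It is an open chain. N2 sits at one end, then C5, C9, C4, and N3 at the other end. C4 is drawn with a negative formal charge and N3 with a positive one.

I commit to the bond list. C4-C5 breaks. That is the only bond that breaks, and no bond forms. In the drawings C4-N3 rises to a double bond. The atoms that react are the three ring carbons, so the transition state has a ring of three atoms.

Now I ask what the structures alone would suggest. The forecaster reasoned that opening an unsaturated small ring releases energy stored in it, so that the barrier should sit below that of an ordinary carbon-carbon cleavage. It argued that the amino group would push electrons toward C4 while the imine would pull them at C5. The forecaster thought that the separated formal charges of the product would cost energy in the absence of a solvent, so that the product should gain only limited stability. From these two sides it expected a barrier of middling height. The forecaster reasoned that the ring bond must stretch before the amino lone pair could engage, so the transition state should lie near the middle of the path. It saw no hint of a second event beyond the barrier, and it expected the charge shift to accompany the stretch continuously.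

Now I walk the path. I need conventions before any number. For the energies, energies are given in electronic energy at B3LYP-D3(BJ)/def2-SVP in the gas phase, unless something else is named, and a barrier is counted from the minimum at the reactant end of the path. For the bonds, bond orders are Wiberg bond orders in the IAO basis.

I look at the ring bond at the reactant end of the stretch. 1% into the stretch of the path in which the bonds change, the electronic energy at B3LYP-D3(BJ)/def2-SVP in the gas phase stands at 4.1 kcal/mol above the minimum at the reactant end of the path; C4-C5 is 1.51 Å long (bond order 0.95).

Next I want the top. Where is it? The transition state comes at 55% of the stretch of the path in which the bonds change. On that location, the blind forecast that the transition state would be central holds: judged by how far the bond changes have come, the transition state is central.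

How high is the top? The path's own answer is a 19.1 kcal/mol barrier in electronic energy above the minimum at the reactant end of the path at B3LYP-D3(BJ)/def2-SVP in the gas phase. A single-point energy on the same geometries yields a 20.5 kcal/mol barrier in electronic energy above the minimum at the reactant end of the path at ωB97M-V/def2-TZVP//B3LYP-D3(BJ)/def2-SVP in the gas phase. The blind forecast of 28.0 kcal/mol for the barrier in electronic energy above the minimum at the reactant end of the path at B3LYP-D3(BJ)/def2-SVP in the gas phase was 8.9 kcal/mol too high.

I move on to the product end and watch the same two carbons. 98% into the stretch of the path in which the bonds change, the electronic energy at B3LYP-D3(BJ)/def2-SVP in the gas phase stands at 12.7 kcal/mol above the minimum at the reactant end of the path; C4-C5 is 2.21 Å long (bond order 0.10).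

One question is left: how many stages does the bond change take? As to the course of the path, the blind forecast that the path would run in one stage holds: along the path the bonds change in one stage.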